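The question is how high the barrier of the step below is, how long its two forming bonds are at the transition state, and how far along the path that transition state stands. The forecaster could see the structures, the bonds that change, the level, the medium and what was asked, and it could see no number of the calculation.

The structures are these: `CC(=O)O/[CH:3]=[CH:7]/[CH:4]=[CH2:5].O=C[C:8](F)=[CH2:1]>>CC(=O)O[C@H:3]1[CH:7]=[CH:4][CH2:5][C@:8](F)(C=O)[CH2:1]1`. The step drawn here, read from left to right, is a Diels-Alder reaction. Partner A is `[CH2:5]=[CH:4]/[CH:7]=[CH:3]/OC(C)=O`, which bears C3, C4, C5 and C7, and partner B is `[CH2:1]=[C:8](F)C=O`, which bears C1 and C8. C3 carries the ester oxygen, and C8 carries fluorine and the formyl group. C1 and C5 are the methylene ends. Two bonds form, C5-C8 and C3-C1, so a ring of six atoms closes in the product. C4-C7 rises to a double bond, while C5-C4, C7-C3 and C8-C1 each drop to a single bond.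

The forecaster reasoned that the ester oxygen on C3 pushed electron density toward C5 and that the aldehyde made C1 the most electrophilic carbon of partner B. It reasoned that the pairing of C3 with C1 and C5 with C8 was the electronically less favourable match. The barrier should therefore sit above what a better-matched pairing would give. The forecaster expected C5-C8 to stay long because C8 would become a quaternary carbon. It expected C3-C1 to be shorter because that bond joined a carbon with one oxygen substituent to an unsubstituted methylene. The forecaster expected both distances to stay well above a full bond and the ring double bond to be only partly developed. It concluded that the transition state would be central.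

Now the calculation. For the energies, here the level is ωB97M-V/def2-TZVP//B3LYP-D3(BJ)/def2-SVP in the gas phase, energies are told in electronic energy and a barrier is measured from the separated molecules, save where something else is named. A first figure is a barrier that comes to 10.4 kcal/mol in electronic energy above the separated molecules at B3LYP-D3(BJ)/def2-SVP in the gas phase. The 19.5 kcal/mol of electronic energy to distort partner A, the 9.5 kcal/mol of electronic energy to distort partner B and the electronic interaction energy of -18.6 kcal/mol between them add up to the barrier of 10.4 kcal/mol in electronic energy above the separated molecules at B3LYP-D3(BJ)/def2-SVP in the gas phase. The electronic distortion energy of partner A at B3LYP-D3(BJ)/def2-SVP in the gas phase, 19.5 kcal/mol, is larger than that of partner B, 9.5 kcal/mol. The step faces a barrier that comes to 16.9 kcal/mol in electronic energy above the separated molecules at ωB97M-V/def2-TZVP//B3LYP-D3(BJ)/def2-SVP in the gas phase; the blind forecast of 21.0 kcal/mol for the barrier in electronic energy above the separated molecules at ωB97M-V/def2-TZVP//B3LYP-D3(BJ)/def2-SVP in the gas phase was 4.1 kcal/mol too high. The whole step carries a reaction energy that comes to -47.6 kcal/mol in electronic energy between the separate, relaxed molecules of the two sides at ωB97M-V/def2-TZVP//B3LYP-D3(BJ)/def2-SVP in the gas phase.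

Next come the geometries. The saddle point has C5-C8 at 2.40 Å at the transition state; the forecast of 2.33 Å for C5-C8 was 0.07 Å too short, which counts as a hit. The other forming bond appears as C3-C1 at 2.10 Å. The forecast of 2.18 Å for C3-C1 was 0.08 Å too long, which counts as a hit. The product end of the path has C5-C8 at 1.53 Å at the product end of the path and C3-C1 at 1.53 Å.

The last matter is how far the bonds have come, and bond orders are Wiberg bond orders in the IAO basis and charges are IAO charges, at B3LYP-D3(BJ)/def2-SVP. The saddle point shows C5-C8 with a bond order of 0.26 at the transition state and C3-C1 with a bond order of 0.43. C5-C8 has made 26% of its change in bond order, and C3-C1 has made 43% of its change in bond order. On average the two forming bonds stand at 34% of their change in bond order. The two forming bonds have a synchronicity of 0.75 at the transition state. Along the path the bonds change in one stage. The blind forecast that the transition state would be central does not hold: this is an early transition state.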